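How close do the two reacting carbons sit at the transition state of this step? The step as drawn: `COc1ccc(CNC(=O)c2ccc3c([c:9]2)N(C[CH:6]=[CH2:4])C(=O)c2ccccc2[S@+]3[O-])cc1>>COc1ccc(CNC(=O)c2ccc3c4[c:9]2[C@@H:6]([CH2:4])CN4C(=O)c2ccccc2[S@+]3[O-])cc1`

Reading the left side, which groups sit on or next to the reacting atoms? C9 is the ring carbon that carries the unpaired electron. One of its ring neighbours bears the amide group, the other bears the ring nitrogen. That nitrogen also carries the allyl group, whose alkene is C6 and C4: C6 is the inner carbon, C4 the terminal one. The sulfoxide sulfur is bonded to the same benzene ring, on the carbon next to the one bearing nitrogen.

What happens here is an attack of an aryl radical on an allyl group that closes a five-membered ring.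

One bond forms, C6-C9. C4-C6 becomes a single bond, and on the right side C4 is a methylene end carrying the unpaired electron. Note to self: keep both bonds in view, one drawn as new and one as changed.

For the alkene bond, the computation gives C4-C6 measuring 1.33 Å at the path's start. And the saddle point? It has C6-C9 at 2.32 Å at the saddle, beside C4-C6 at 1.35 Å in the transition structure. The closed ring has C6-C9 at 1.52 Å at the end of the path, beside C4-C6 of length 1.49 Å at the product end of the path.

Now the energies: numbers mean gas-phase electronic energy, counted from the minimum at the start of the path. Behind the energies and geometries stands OrbMol v2, which is a neural network potential.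

How high is the climb? Closing the ring costs a 3.5 kcal/mol barrier. And where does the step finish? The calculation puts it at a reaction energy of -32.1 kcal/mol from one end of the path to the other. The barrier is that of one starting conformer. The potential approximates ωB97M-V with def2-TZVPD.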